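Question: what changes between the two sides of this step, bond by bond, and where does the step stand within its class?

On the left, `C[C:7](=[O:8])[N-:2][N+:9]#[C:4]c1ccc([N+](=O)[O-])cc1` carries an acetyl group on N2, with C7 bearing a methyl group and doubly bonded to O8, and a phenyl ring on C4, with a nitro group at the ring position opposite C4. On the right stands `C[c:7]1[o:8][c:4](-c2ccc([N+](=O)[O-])cc2)[n:9][n:2]1`. The step drawn here, read from left to right, is a ring closure of an N-acyl nitrile imine to a 1,3,4-oxadiazole.

The reactant is an open chain in which N2 carries a formal negative charge, N9 carries a formal positive charge, and N9 is triply bonded to C4. On this side C4 has two neighbours, N9 and a carbon of the phenyl ring, and O8 has one neighbour, C7. The product holds a five-membered ring of C7, O8, C4, N9 and N2, and neither ring nitrogen bears a formal charge. The new bond is C4-O8, which closes the ring and gives O8 a second neighbour. No bond drawn on the left is gone; the other changes are changes of bond order. Written with two localised double bonds in the ring, the product shows them directly. C7-O8 drops to a single bond. N2-C7 rises to a double bond. C4-N9, triple on the left, is the second double bond of the ring.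

Both levels are run on one set of geometries, from B3LYP-D3(BJ)/def2-SVP; the energies are electronic, in the gas phase; by reaction energy is meant the difference between the reactant and the product, each at its lowest located minimum. The reaction energy of this step is -32.9 kcal/mol at B3LYP/def2-SVP, -33.9 kcal/mol at B3LYP-D3(BJ)/def2-SVP; the shift is -1.0 kcal/mol. Within the class, over 134 counted steps, the shift has a median of -0.9 kcal/mol, eight of ten from -1.0 kcal/mol to -0.5 kcal/mol; this step is among those counted and lies at the lower end of that span. As to a further step of the class, the estimate of the reaction energy at B3LYP-D3(BJ)/def2-SVP is the value at B3LYP/def2-SVP less 0.9 kcal/mol, allowing 0.4 kcal/mol (how far that span reaches from its median); it is the shift's spread that the margin measures: how near either level comes to the true value is another matter. Worked on this step, -32.9 kcal/mol less 0.9 kcal/mol makes -33.8 kcal/mol; the value computed at B3LYP-D3(BJ)/def2-SVP is -33.9 kcal/mol; the difference, 0.1 kcal/mol, is inside the margin. On the same geometries the more reliable ωB97M-V/def2-TZVP gives this step a reaction energy of -43.5 kcal/mol.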